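What sits on the reacting atoms in `N#[C:8][CH:6](C[C:3](O)=[O:9])[OH:5]>>N#[C:8][C:3](O)(C[CH:6]=[O:5])[OH:9]`? C6 carries a cyano group, whose carbon is C8, and a hydroxyl group, O5 with its hydrogen H5. C3 is the carbon of a carboxylic acid group, double-bonded to O9 and bearing a hydroxyl group of its own, and a single methylene links C3 to C6. The bonds that change in this step: a carbon-carbon bond forms, a hydrogen-oxygen bond forms, a carbon-carbon bond breaks, a hydrogen-oxygen bond breaks, a carbon-oxygen single bond becomes a double bond and a carbon-oxygen double bond becomes a single bond; the members of its class, steps that start from one molecule, drawn from two public data sets and recomputed here, share this pattern. For the class it counts which bonds change and which of them share an atom, nothing else in the molecule; no member has more than 10 non-hydrogen atoms.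

Count the atoms on both sides and you find that reactant and product are isomers. Now put labels on the changes. What happens at C8? C6-C8 breaks and C3-C8 forms. Where does H5 end up? O5-H5 breaks and O9-H5 forms. And the two carbon-oxygen bonds? C6-O5 rises to a double bond, and C3-O9 drops to a single bond. At the saddle point the reacting atoms C3, C8, C6, O5, H5 and O9 form a ring of six atoms. What do you see that is new in the product? C6 is now an aldehyde carbon, with O5 as its carbonyl oxygen, and C3 bears the cyano group, two hydroxyl groups and the methylene.

One level throughout, B3LYP-D3(BJ)/def2-SVP, gas phase, geometries and harmonic frequencies included; in this class one molecule passes through the saddle point; each barrier is taken from the minimum at the reactant end of the path. The energy that vibrations keep at absolute zero, the zero-point energy, differs between starting point and saddle point: that difference is added to the electronic barrier. With zero-point energy the barrier of this step reads 55.8 kcal/mol, in electronic energy 58.8 kcal/mol: they differ by the correction, -3.0 kcal/mol. 162 of this class's steps give a median correction of -3.3 kcal/mol; their middle four fifths span -4.6 kcal/mol to -2.2 kcal/mol; the step told here lies inside that range. The rule to carry over: electronic barrier less 3.3 kcal/mol gives the barrier with zero-point energy, within 1.3 kcal/mol for at least four in five counted steps. What the median correction gives here, 55.5 kcal/mol, misses the computed 55.8 kcal/mol by 0.3 kcal/mol: inside the margin.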